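The groups on and next to the reacting atoms can be read from the drawing: `Br[C:3]#[N+:4][O-:1].[CH2:8]=[S:5]>>Br[C:3]1=[N:4][O:1][CH2:8][S:5]1`. The step drawn here, read from left to right, is a 1,3-dipolar cycloaddition of a nitrile oxide to a thiocarbonyl group. The left side holds two molecules. The nitrile oxide `[O-:1][N+:4]#[C:3]Br` is a chain of four atoms: a bromine atom on C3, a triple bond from C3 to N4, and a single bond from N4 to O1. N4 bears a formal positive charge and O1 a formal negative charge. The second molecule, `[CH2:8]=[S:5]`, is thioformaldehyde: C8 carries two hydrogens and a double bond to S5. The right side holds one neutral molecule, `Br[C:3]1=[N:4][O:1][CH2:8][S:5]1`, a five-membered ring of C3, N4, O1, C8 and S5. The two new bonds are C3-S5, joining the nitrile carbon to sulfur, and O1-C8, joining the oxide oxygen to the thiocarbonyl carbon. C3-N4 drops to a double bond, and S5-C8 drops to a single bond. The two levels differ in how the energy is computed, not in the structures: the geometries are those of B3LYP-D3(BJ)/def2-SVP; the energies are electronic, in the gas phase; a reaction energy is the difference between the separate, relaxed molecules of the two sides. For this step the calculation gives a reaction energy of -48.1 kcal/mol at B3LYP-D3(BJ)/def2-SVP and of -48.3 kcal/mol at B3LYP-D3(BJ)/def2-TZVP: a shift of -0.2 kcal/mol. In this class, with 71 steps counted, the median shift is +2.3 kcal/mol and eight of ten fall between +1.0 kcal/mol and +3.2 kcal/mol; among those counted, this step lies under that span. For a further step of this class, the reaction energy at B3LYP-D3(BJ)/def2-TZVP is estimated as the one at B3LYP-D3(BJ)/def2-SVP plus 2.3 kcal/mol, give or take 1.3 kcal/mol, that span's farthest reach from its median; the margin is on the shift between the two levels alone, not on how accurate either level is. For this step the rule yields -48.1 kcal/mol plus 2.3 kcal/mol, that is -45.8 kcal/mol; the calculation at B3LYP-D3(BJ)/def2-TZVP has -48.3 kcal/mol, a gap of 2.5 kcal/mol, outside the margin. This step's reaction energy is better taken from ωB97M-V/def2-TZVP, which on the same geometries gives -56.3 kcal/mol.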